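The heavy atoms of the bonds to be made and broken carry their labels in the reaction as drawn: `C[CH2:1][OH:5].CC(C)/[CH:7]=[N:6]/C>>C[CH:1]=[O:5].CC(C)[CH2:7][NH:6]C`.

The step drawn here, read from left to right, is an uncatalysed transfer of two hydrogens from an alcohol to an imine.

Which molecules meet? The alcohol is ethanol, `C[CH2:1][OH:5]`: C1 carries a methyl group, O5, H1 and a second hydrogen, and O5 carries H5. The imine is `C/[N:6]=[CH:7]/C(C)C`: C7 carries an isopropyl group and one hydrogen, and N6 carries a methyl group.

Which bonds change? H1 passes from C1 to C7, and H5 passes from O5 to N6. H1-C1 and O5-H5 break; H1-C7 and H5-N6 form. C1-O5 rises to a double bond, and C7-N6 drops to a single bond.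

What comes out? Ethanol gives acetaldehyde, `C[CH:1]=[O:5]`, with one hydrogen on C1. The imine gives the amine `C[NH:6][CH2:7]C(C)C`, in which C7 carries two hydrogens and N6 carries the former H5.

Each barrier stands above the separated molecules; a solvent model enters by single points alone, on the geometries optimised in the gas phase; all barriers rest on electronic energies from B3LYP-D3(BJ)/def2-SVP.

For this step a barrier of 18.5 kcal/mol in the gas phase stands beside one of 19.1 kcal/mol in a conductor-like polarizable continuum model of toluene: a change of +0.6 kcal/mol.

Looking at all 167 counted steps of this class, the same change of medium shifts the barrier by +0.8 kcal/mol in the median, and by +0.4 kcal/mol to +1.1 kcal/mol in eight of ten; this step is one of the counted; it lies within that span.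

For a further step that belongs to this class, add 0.8 kcal/mol to the value in the gas phase, and the result estimates that step's barrier in the conductor-like model of toluene; the margin on that is 0.4 kcal/mol, the farthest that the span runs from its median; no error of a continuum model is in that margin, only the spread of the shift.

Worked through for this step, 18.5 kcal/mol plus 0.8 kcal/mol equals 19.3 kcal/mol; in the conductor-like model of toluene the calculation finds 19.1 kcal/mol, so that 0.2 kcal/mol lies between the two, inside the margin; had nothing been added, 0.6 kcal/mol would lie between the two. On the same geometries the more reliable ωB97M-V/def2-TZVP gives this step a gas-phase barrier of 28.4 kcal/mol.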